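A six-membered ring should close here in one pericyclic event, the forecaster thought on seeing the two structures. Let me set the pieces out before I go on. The reaction is `F/[CH:4]=[CH:8]/[CH:3]=[CH2:2].N#CCOC(=O)[CH:5]=[CH2:6]>>N#CCOC(=O)[C@@H:5]1[CH2:2][CH:3]=[CH:8][C@@H:4](F)[CH2:6]1`. To fix names: partner A is `[CH2:2]=[CH:3]/[CH:8]=[CH:4]/F`, which bears C2, C3, C4 and C8, and partner B is `[CH2:6]=[CH:5]C(=O)OCC#N`, which bears C5 and C6. Two new bonds are drawn, C2-C5 and C4-C6. In the product the fluorine still stands on C4 and the ester group still stands on C5. I keep that in mind and return to the forecast.

The forecaster reasoned that the ester group next to C5 would pull down the empty orbital of the acrylate and would put its largest coefficient on C6. It expected the diene to reach C6 most readily, so that C4-C6 should be the shorter contact at the saddle point and C2-C5 the longer one. The forecaster judged that fluorine would leave the diene somewhat poorer as a nucleophile. It also thought that the orientation drawn should cost something. On top of that it expected a price for joining two free molecules into one. From these points the forecaster concluded that the barrier should lie somewhat above that of an unsubstituted parent pair. With both contacts still long and the diene only partly reshaped, the forecaster pictured a central transition state.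

Now I go through the calculation, one item at a time. Geometry comes before energy. I start with the contact at the ester-bearing carbon, where the optimised saddle point has C2-C5 at 2.45 Å at the transition state. On this length, the forecast of 2.55 Å for C2-C5 is 0.10 Å longer than the calculated value and counts as a hit. I move to the fluorine-bearing end and find C4-C6 at 2.09 Å. The forecast of 2.15 Å for C4-C6 is 0.06 Å longer than the calculated value and counts as a hit.

Next, the height. I need a convention before any energy: energies are given in free energy (low modes after Grimme, 1 M) at ωB97M-V/def2-TZVP//B3LYP-D3(BJ)/def2-SVP in the gas phase, unless something else is named, and a barrier is counted from the separated molecules. The transition state computed for this step is the exo one; the endo one lies lower in energy. The climb is split into parts at the level of the geometry, where the 18.8 kcal/mol of electronic energy to distort partner A, the 9.0 kcal/mol of electronic energy to distort partner B and the electronic interaction energy of -18.8 kcal/mol between them add up to the barrier of 9.0 kcal/mol in electronic energy above the separated molecules at B3LYP-D3(BJ)/def2-SVP in the gas phase. For the free energy the computed result is a barrier in free energy (low modes after Grimme, 1 M) above the separated molecules at ωB97M-V/def2-TZVP//B3LYP-D3(BJ)/def2-SVP in the gas phase that comes to 29.6 kcal/mol. Set against that number, the blind forecast of 29.0 kcal/mol for the barrier in free energy (low modes after Grimme, 1 M) above the separated molecules at ωB97M-V/def2-TZVP//B3LYP-D3(BJ)/def2-SVP in the gas phase lies 0.6 kcal/mol under the calculated value and counts as a hit.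

One question is left: how far has the bonding come at the saddle point? I need definitions for this, and the charges are IAO charges and the bond orders are of Wiberg's kind, in the IAO basis, at B3LYP-D3(BJ)/def2-SVP. I take the bonds one by one. At the ester end, C2-C5 has made 27% of its change in bond order at the transition state. At the fluorine end, C4-C6 has made 42% of its change in bond order. For the pair, the two forming bonds have made 34% of their change in bond order on average. As for where the saddle point sits on the path, the blind forecast that the transition state would be central does not hold: this is an early transition state.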